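I start at the reactant end of the path. Every drawn bond is still in place here, and I write the step down as drawn: `C[CH2:5][OH:7].N#Cc1ccc(C[CH:4]=[O:6])cc1>>C[CH:5]=[O:7].N#Cc1ccc(C[CH2:4][OH:6])cc1`.

I read the left side. The smaller molecule is a two-carbon alcohol. C5 carries a methyl group, O7 and H5, and O7 carries H7. The other molecule has a six-membered ring with a cyano group on it. Opposite that group on the ring, a methylene group leads to C4, and C4 is double-bonded to O6.

Now I read the right side. The former H5 sits on C4, and the former H7 sits on O6. So two bonds form, H5-C4 and H7-O6. Two bonds break, H5-C5 and O7-H7. C5-O7 rises to a double bond. C4-O6 drops to a single bond. H5 starts on carbon and ends on carbon. H7 starts on oxygen and ends on oxygen. The ring and the cyano group carry none of the drawn changes. I commit to that reading.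

As drawn, from left to right, this step is an uncatalysed transfer of two hydrogens from an alcohol to a carbonyl group.

I fix my terms now. Unless something else is named, barriers are counted from the complex of the two partners and given in electronic energy, in the gas phase, at B3LYP-D3(BJ)/def2-SVP. Also, by bond order is meant the Wiberg bond order in the IAO basis, by charge the IAO charge.

I take up the path with H5 and H7, and I keep C4 and C5 in view as well. 25% of the way along the stretch of the path in which the bonds change, the electronic energy at B3LYP-D3(BJ)/def2-SVP in the gas phase lies 14.3 kcal/mol above the complex of the two partners; H5-C4 measures 1.74 Å (bond order 0.10), H7-O6 measures 1.55 Å (0.13), H5-C5 measures 1.12 Å (0.84), O7-H7 measures 0.98 Å (0.74).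

Where does the transition state lie for the transfer of H5 and H7? The transition state lies at 53% of the stretch of the path in which the bonds change.

How high is the transition state for moving H5 and H7? For these two atoms the calculation gives a 28.2 kcal/mol barrier in electronic energy above the complex of the two partners at B3LYP-D3(BJ)/def2-SVP in the gas phase. Beside it, for the same H5 and H7, stands a 33.9 kcal/mol barrier in electronic energy above the complex of the two partners at ωB97M-V/def2-TZVP//B3LYP-D3(BJ)/def2-SVP in the gas phase.

How far along are the forming and breaking bonds at that point? At the transition state the four forming and breaking bonds stand, on average, at 50% of their change in bond order; under 40% counts as early and over 60% as late, so it is central; the per cent of the stretch measures something else, the place on the way.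

Do H5-C4 and H7-O6 change together, or one after the other? Along the path H5-C4 and H7-O6 change together.

And what about H5-C5 and O7-H7, the two bonds that break? Along the path H5-C5 and O7-H7 change together.

I go on toward the product side and check H5 and H7 once again, on C4 and O6. 75% of the way along the stretch of the path in which the bonds change, the electronic energy at B3LYP-D3(BJ)/def2-SVP in the gas phase lies 15.5 kcal/mol above the complex of the two partners; H5-C4 measures 1.12 Å (bond order 0.82), H7-O6 measures 0.99 Å (0.71), H5-C5 measures 1.69 Å (0.11), O7-H7 measures 1.48 Å (0.16). I note that the point at 75% of that stretch is not the path's end: its energy stands 18.1 kcal/mol above the minimum at the product end of the path. For the whole step I get a reaction energy that comes to -2.6 kcal/mol in electronic energy between the minima at the two ends of the path at B3LYP-D3(BJ)/def2-SVP in the gas phase.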